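I start with the bonds in `C[C:1]1=[C:4](c2ccccc2Cl)[N:9](C)[C:7](=[O:6])[C:2]1=O>>C[C:1](/[C:4](c1ccccc1Cl)=[N:9]/C)=[C:2]=O.[C-:7]#[O+:6]`. N9-C7 has to break. C7-C2 has to break. The drawing shows no new bond between atoms that were apart. I commit to that and go through the atoms.

The reactant is one five-membered ring. Going round it I meet C1, C4, N9, C7 and C2. A methyl group stands on C1. The chlorophenyl group stands on C4. A second methyl group stands on N9. C7 carries O6 as a carbonyl oxygen. C2 carries a carbonyl oxygen of its own, one without a label. So C7 is bonded to N9, C2 and O6 and to nothing else. Cut both ring bonds and C7 leaves with O6 alone. That pair is `[C-]#[O+]`.

The rest stays connected as an open chain, `C/[N:9]=[C:4](/[C:1](C)=[C:2]=O)c1ccccc1Cl`. I read along it. N9 keeps its methyl group and its bond to C4. C4 keeps the chlorophenyl group. C1 keeps its methyl group. N9-C4 rises to a double bond. C1-C4 drops to a single bond. C2-C1 rises to a double bond. C2 now has two double bonds, one to C1 and one to its oxygen. C7-O6 is drawn double in the reactant and triple in carbon monoxide. As drawn, from left to right, this step is a loss of carbon monoxide from a pyrrole-2,3-dione to an imidoylketene.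

Now I follow the path from the reactant end. I fix my terms for that. Unless something else is named, an energy here is an electronic energy at B3LYP-D3(BJ)/def2-SVP in the gas phase, and a barrier is counted from the minimum at the reactant end of the path. The charges are IAO charges and the bond orders are of Wiberg's kind, in the IAO basis. The path has a single stage.

C7 is the one atom in both breaking bonds. I look at N9-C7 and C7-C2. 26% into the stretch of the path in which the bonds change, the electronic energy at B3LYP-D3(BJ)/def2-SVP in the gas phase stands at 31.6 kcal/mol above the minimum at the reactant end of the path; N9-C7 is 1.63 Å long (bond order 0.83), C7-C2 is 1.93 Å long (0.63).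

The atom to keep in view stays C7. Where does the transition state lie? The transition state lies at 58% of the stretch of the path in which the bonds change. How far have the two breaking bonds changed in bond order there? The two breaking bonds have made 74% of their change in bond order at the transition state, on average: by that measure (under 40% early, over 60% late) it is late; where it lies on the way, in per cent of the stretch, is another measure. How high does the energy stand at the transition state? The calculation gives a barrier in electronic energy above the minimum at the reactant end of the path at B3LYP-D3(BJ)/def2-SVP in the gas phase that comes to 49.5 kcal/mol. Beside it stands a second computed figure, a barrier in electronic energy above the minimum at the reactant end of the path at ωB97M-V/def2-TZVP//B3LYP-D3(BJ)/def2-SVP in the gas phase that comes to 47.5 kcal/mol.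

I turn to C7 again, with N9-C7 and C7-C2. 76% into the stretch of the path in which the bonds change, the electronic energy at B3LYP-D3(BJ)/def2-SVP in the gas phase stands at 48.0 kcal/mol above the minimum at the reactant end of the path; N9-C7 is 2.29 Å long (bond order 0.19), C7-C2 is 2.55 Å long (0.09). The point at 76% of that stretch is not the path's end: its energy stands 7.6 kcal/mol above the minimum at the product end of the path. In the calculation the step carries a 40.4 kcal/mol reaction energy in electronic energy between the minima at the two ends of the path at B3LYP-D3(BJ)/def2-SVP in the gas phase. This step's reaction energy is better taken from ωB97M-V/def2-TZVP, which on the same geometries gives +31.8 kcal/mol.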